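In `[CH:4]#[N+:1][O-:2].C[CH:6]=[S:9]>>C[C@@H:6]1[O:2][N:1]=[CH:4][S:9]1`, a hydrogen sits on C4, and a methyl group and a hydrogen sit on C6. The molecule on the left is the parent nitrile oxide, a chain of three heavy atoms: C4 is triply bonded to N1, and N1 is joined to O2, with a formal plus charge on N1 and a formal minus charge on O2. Its partner is thioacetaldehyde, in which C6 is double-bonded to S9. Two bonds form in this step: C4-S9 closes at the carbon end of the chain, and O2-C6 closes at the oxygen end. C4-N1 drops to a double bond, S9-C6 drops to a single bond, and the formal charges on N1 and O2 are gone. The product has a new ring of five atoms. In it, C6 is a saturated carbon bearing oxygen and sulfur, and C4 bears sulfur on a carbon-nitrogen double bond.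

For this reaction's class there is a card (the numbers of one class's reactions, counted together), made from 34 reactions that we computed ourselves; as drawn, each is a 1,3-dipolar cycloaddition of a nitrile oxide to a thiocarbonyl group; without exception they pair a nitrile oxide with thioformaldehyde, a thioaldehyde whose thioformyl group stands on a saturated carbon or an aromatic ring, or a thioketone; their size: 5 to 10 non-hydrogen atoms in all. Measured from the separated molecules, every barrier here is an electronic energy at ωB97M-V/def2-TZVP//B3LYP-D3(BJ)/def2-SVP in the gas phase. With 2.5 kcal/mol as their median, eight of ten of the card's barriers fall between 0.9 kcal/mol and 5.2 kcal/mol. Tried on its own members, each left out in turn, the median of the others misses the calculated barrier by 1.2 kcal/mol on the mean; 79% of these estimates lie within two kcal/mol. The estimate for this reaction is 2.5 kcal/mol: the median of the members beside it. The calculation on this reaction itself puts the barrier at 5.0 kcal/mol. Held against the range that eight in ten of the card's barriers fill, this barrier lies inside it. Estimate and calculation lie 2.5 kcal/mol apart, the estimate too low; on the mean the card errs by 1.2 kcal/mol, so this miss is the larger. At the saddle point, C4-S9 measures 2.45 Å to 2.55 Å in eight of ten of the card's reactions, 2.49 Å by the card's estimate and 2.45 Å in the calculation; O2-C6 measures 2.28 Å to 2.46 Å in eight of ten of the card's reactions, 2.36 Å by the card's estimate and 2.35 Å in the calculation.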